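In `C[B:9](C)[C@H:4]1[CH:8]=[CH:7][CH:1]=[C:2]1c1cccc(C#N)c1>>C[B:9](C)[C@@H:8]1[CH:4]=[C:2](c2cccc(C#N)c2)[CH:1]=[CH:7]1`, the reactant carries two substituents on neighbouring carbons of a five-membered ring: a dimethylboryl group on C4 and, on C2, a phenyl ring with a cyano group meta to the ring junction. The step drawn here, read from left to right, is a [1,5]-sigmatropic shift of a boryl group around a cyclopentadiene ring.

Read around the ring, the reactant runs C4, C8, C7, C1, C2 and back to C4. C4 is the one saturated ring carbon; it bears a hydrogen and the boron atom B9, and it is a stereocentre. Its two ring neighbours are C2, which holds the aryl group and no hydrogen, and C8, which holds a hydrogen. The double bonds lie at C8-C7 and C1-C2, joined through the single bond C7-C1. B9 has three carbon neighbours, two methyl carbons and C4, and both methyl groups stay on boron across the step. Neither structure carries a formal charge.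

B9-C4 breaks and B9-C8 forms: the boryl group passes to the hydrogen-bearing neighbour of C4. In the same step, C8-C7 drops to a single bond and C1-C2 drops to a single bond, and C4-C2 rises to a double bond and C7-C1 rises to a double bond. The product has C8 as its saturated ring carbon and its stereocentre, bearing a hydrogen and the dimethylboryl group. C4 keeps its hydrogen and now stands in a double bond to C2, which still holds the aryl group.

The geometries come from B3LYP-D3(BJ)/def2-SVP; the barriers, electronic energies in the gas phase, count from the reactant at its lowest located minimum. 5.3 kcal/mol at B3LYP-D3(BJ)/def2-SVP, 4.1 kcal/mol at ωB97M-V/def2-TZVP: this step's barrier moves by -1.2 kcal/mol between the two. In its class, 38 steps computed alike, the same change comes to -1.2 kcal/mol in the median and to between -2.2 kcal/mol and -0.5 kcal/mol in eight of ten: this step lies inside that span. In eight of ten or more of these steps the class's median, added to the barrier at B3LYP-D3(BJ)/def2-SVP, gave the barrier at ωB97M-V/def2-TZVP to within 1.0 kcal/mol: on a next step of the class computed alike allow for that much. For this step too the sum came within the allowance: 4.1 kcal/mol, 0.0 kcal/mol from its barrier at ωB97M-V/def2-TZVP; taken as it is, the barrier at B3LYP-D3(BJ)/def2-SVP misses that at ωB97M-V/def2-TZVP by 1.2 kcal/mol; this step is one of the 38 steps counted.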